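At the reactant end there are two separate molecules, and every bond is still as drawn. One is `[H]/[N:4]=[CH:6]\O`, in which N4 is doubly bonded to C6, N4 carries a hydrogen and C6 carries a hydroxyl group. The other is `O=[CH2:9]`, whose carbon C9 carries the hydrogen H9 and a carbonyl oxygen. The product is `O=[CH:9][NH:4][CH2:6]O`. Reading the two sides against each other gives the list of changes. N4-C9 forms, which ties the nitrogen to the carbonyl carbon. C9-H9 breaks, and C6-H9 forms, so this hydrogen moves from one carbon to the other. C6-N4 drops to a single bond. The four reacting atoms N4, C9, H9 and C6 make up a ring of four atoms at the transition state.

That leaves several things open. Where on the way does the top of the hill lie? How high is it? Does the hydrogen leave C9 in the same motion in which it arrives at C6? And where do the atoms stand when the product is close?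

Two conventions are needed for what comes next. In what follows, by bond order is meant the Wiberg bond order in the IAO basis, by charge the IAO charge. Also, energies are given in electronic energy at B3LYP-D3(BJ)/def2-SVP in the gas phase, unless something else is named, and a barrier is counted from the complex of the two partners.

The place to look is the top of the hill, with an eye on the hydrogen between its two carbons and on the new link from nitrogen to carbon. The calculation finds that at 45% of the stretch of the path in which the bonds change the electronic energy at B3LYP-D3(BJ)/def2-SVP in the gas phase is 49.1 kcal/mol above the complex of the two partners, with C6-H9 at 1.67 Å (bond order 0.26), N4-C9 at 1.60 Å (0.73), C9-H9 at 1.33 Å (0.55). As for its position on the path, the transition state comes at 45% of the stretch of the path in which the bonds change. The climb itself comes out of the calculation as a 49.1 kcal/mol barrier in electronic energy above the complex of the two partners at B3LYP-D3(BJ)/def2-SVP in the gas phase. With the energy redone on the same geometry, the calculation gives a 52.6 kcal/mol barrier in electronic energy above the complex of the two partners at ωB97M-V/def2-TZVP//B3LYP-D3(BJ)/def2-SVP in the gas phase.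

Now to the hydrogen, which has one bond to give up and one to make. On its handover the calculation finds that along the path C9-H9 and C6-H9 change together. For the whole set of changes, along the path the bonds change in one stage.

What remains is the product end. The things to check there are the distance of H9 from the carbon it came from, its distance to the carbon that takes it, and the link between N4 and C9. According to the calculation, at 98% of the stretch of the path in which the bonds change the electronic energy at B3LYP-D3(BJ)/def2-SVP in the gas phase is -2.2 kcal/mol above the complex of the two partners, with C6-H9 at 1.11 Å (bond order 0.93), N4-C9 at 1.42 Å (1.02), C9-H9 at 2.22 Å (0.01).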